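Question: what happens to the bonds in the step `C1CC1[N+:9](=[CH2:7])[O-:3].C/[N:2]=[CH:8]/CCC#N>>C[N:2]1[O:3][N:9](C2CC2)[CH2:7][C@H:8]1CCC#N`, and how high is its barrier?

Answer: N9 carries a cyclopropyl group and bears the formal positive charge; it is bonded to O3, which bears the formal negative charge, and double-bonded to the methylene end C7. N2 carries a methyl group and is double-bonded to C8, and C8 carries a chain of two methylene groups that ends in the cyano group. Partner A is `[CH2:7]=[N+:9]([O-:3])C1CC1`, which bears O3, C7 and N9, and partner B is `C/[N:2]=[CH:8]/CCC#N`, which bears N2 and C8. Two bonds form: C7-C8 and O3-N2. The bonds C7-N9 and C8-N2 each drop to a single bond. The new ring runs through N2, O3, N9, C7 and C8, and C8 is drawn with a defined configuration in the product. The step drawn here, read from left to right, is a 1,3-dipolar cycloaddition of a nitrone to an imine. This way round is one of two ways in which these two partners could add; calculation alone does not settle which way such partners take in an experiment.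

How long are the two new bonds at the saddle point? The optimised structure has lengths of 1.89 Å for C7-C8 and 2.23 Å for O3-N2 at the transition state. The other end of the path has C7-C8 at 1.55 Å at the product end of the path and O3-N2 at 1.53 Å.

By bond order is meant the Wiberg bond order in the IAO basis, by charge the IAO charge, at B3LYP-D3(BJ)/def2-SVP. Which of the two new bonds has come further? At the transition state, C7-C8 is further along than O3-N2. The transition state has a bond order of 0.56 for C7-C8 at the transition state and a bond order of 0.30 for O3-N2. In terms of progress, C7-C8 stands at 58% of its change in bond order, and O3-N2 stands at 35% of its change in bond order. The two bonds drawn double in the reactants carry a bond order of 1.24 for C7-N9 and a bond order of 1.42 for C8-N2. Where between reactants and product does this point lie? On average the two forming bonds stand at 47% of their change in bond order, and this is a central transition state. Along the path the bonds change in one stage.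

Which partner gives electrons? Partner A has given up 0.11 e of charge at the transition state, and partner B has taken up 0.11 e of charge at the transition state. Of the frontier orbitals, the gap from the HOMO of partner A to the LUMO of partner B at B3LYP-D3(BJ)/def2-SVP, 5.7 eV, is smaller than the gap from the HOMO of partner B to the LUMO of partner A at B3LYP-D3(BJ)/def2-SVP, 6.4 eV.

Now the energy. Energies are given in electronic energy at ωB97M-V/def2-TZVP//B3LYP-D3(BJ)/def2-SVP in the gas phase and a barrier is counted from the separated molecules, unless something else is named. How high is the barrier? The calculation gives a barrier that comes to 21.2 kcal/mol above the separated molecules, in electronic energy at ωB97M-V/def2-TZVP//B3LYP-D3(BJ)/def2-SVP in the gas phase. What does it cost to bend each partner into shape, and what do the partners get back from each other? The electronic distortion energy of partner A at B3LYP-D3(BJ)/def2-SVP in the gas phase, 17.9 kcal/mol, and that of partner B, 17.3 kcal/mol, are about the same. The 17.9 kcal/mol of electronic energy to distort partner A, the 17.3 kcal/mol of electronic energy to distort partner B and the electronic interaction energy of -20.4 kcal/mol between them add up to the barrier of 14.8 kcal/mol in electronic energy above the separated molecules at B3LYP-D3(BJ)/def2-SVP in the gas phase.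

Where does the step end? It closes with a reaction energy of -2.9 kcal/mol between the separate, relaxed molecules of the two sides, in electronic energy at ωB97M-V/def2-TZVP//B3LYP-D3(BJ)/def2-SVP in the gas phase.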